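What is the barrier of this step, and how does the quoted number depend on the kind of energy and on the level of theory?

The alcohol `[OH:7][CH2:9]c1ncco1` carries its hydroxyl group on C9, and C9 is bonded to the oxazole ring at the carbon between the ring oxygen and the ring nitrogen. The imine `[CH2:3]=[N:6]C1CC1` has a cyclopropyl group on N6 and a methylene end at C3. The reaction as drawn is `c1coc([CH2:9][OH:7])n1.C1CC1[N:6]=[CH2:3]>>c1coc([CH:9]=[O:7])n1.C1CC1[NH:6][CH3:3]`. H9 passes from C9 to C3, and H7 passes from O7 to N6. So H9-C3 and H7-N6 form, while H9-C9 and O7-H7 break; C9-O7 gains double-bond character and C3-N6 drops to a single bond. As drawn, from left to right, this step is an uncatalysed transfer of two hydrogens from an alcohol to an imine.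

The forecaster expected the barrier to come from two bonds to hydrogen being partly broken at once, with neither partner activated by a metal or a strong acid. It thought the hydride-type migration of H9 would be geometrically demanding. The forecaster argued that the oxazole ring would help somewhat by stabilising the developing carbonyl. The cyclopropyl group on N6 should hardly change the acceptor strength of the imine. For the reaction energy, the forecaster reasoned that saturating a carbon-nitrogen double bond would release somewhat more energy than forming a carbon-oxygen double bond from the alcohol would cost. It thought that conjugation of the new aldehyde with the oxazole ring would add a little stabilisation on the product side. It expected the step to run downhill.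

Unless something else is named, barriers are counted from the separated molecules and given in electronic energy, in the gas phase, at ωB97M-V/def2-TZVP//B3LYP-D3(BJ)/def2-SVP. For this saddle point, the calculation gives a 31.6 kcal/mol barrier at ωB97M-V/def2-TZVP//B3LYP-D3(BJ)/def2-SVP in the gas phase, in electronic energy, above the separated molecules. As to the barrier, the blind forecast of 34.0 kcal/mol for the barrier in electronic energy above the separated molecules at ωB97M-V/def2-TZVP//B3LYP-D3(BJ)/def2-SVP in the gas phase turned out 2.4 kcal/mol too high.

Zero-point energy is the vibrational energy that a molecule keeps even in its lowest vibrational state. With this term included, the step shows a 29.8 kcal/mol barrier at ωB97M-V/def2-TZVP//B3LYP-D3(BJ)/def2-SVP in the gas phase, in electronic energy with zero-point energy, above the separated molecules. Next comes a 29.0 kcal/mol barrier at ωB97M-V/def2-TZVP//B3LYP-D3(BJ)/def2-SVP in the gas phase, in enthalpy, above the separated molecules. After that stands a 42.4 kcal/mol barrier at ωB97M-V/def2-TZVP//B3LYP-D3(BJ)/def2-SVP in the gas phase, in free energy (harmonic, 1 atm), above the separated molecules. The treatment of the low modes gives a 43.3 kcal/mol barrier at ωB97M-V/def2-TZVP//B3LYP-D3(BJ)/def2-SVP in the gas phase, in free energy (low modes after Grimme, 1 atm), above the separated molecules. The standard state comes at the end of this series, with a 40.5 kcal/mol barrier at ωB97M-V/def2-TZVP//B3LYP-D3(BJ)/def2-SVP in the gas phase, in free energy (harmonic, 1 M), above the separated molecules and a 41.4 kcal/mol barrier at ωB97M-V/def2-TZVP//B3LYP-D3(BJ)/def2-SVP in the gas phase, in free energy (low modes after Grimme, 1 M), above the separated molecules.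

Turning to the level of theory, level after level on the same structures (the saddle point and the minima on both sides, from B3LYP-D3(BJ)/def2-SVP), the barrier in electronic energy above the separated molecules in the gas phase reads 19.5 kcal/mol at B3LYP-D3(BJ)/def2-SVP, 27.4 kcal/mol at B3LYP/6-31G(d), 21.4 kcal/mol at B3LYP-D3(BJ)/6-31G(d), 28.6 kcal/mol at ωB97X-D/6-311+G(d,p) and 31.6 kcal/mol at ωB97M-V/def2-TZVP. Among the shifts, with B3LYP-D3(BJ)/def2-SVP as the reference, B3LYP/6-31G(d)//B3LYP-D3(BJ)/def2-SVP gives a barrier, counted from the separated molecules, that is 7.9 kcal/mol higher, in electronic energy in the gas phase. Likewise, with B3LYP-D3(BJ)/def2-SVP as the reference, B3LYP-D3(BJ)/6-31G(d)//B3LYP-D3(BJ)/def2-SVP gives a barrier, counted from the separated molecules, that is 1.9 kcal/mol higher, in electronic energy in the gas phase. In the same comparison, with B3LYP-D3(BJ)/def2-SVP as the reference, ωB97X-D/6-311+G(d,p)//B3LYP-D3(BJ)/def2-SVP gives a barrier, counted from the separated molecules, that is 9.1 kcal/mol higher, in electronic energy in the gas phase.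

The step has a reaction energy of 1.8 kcal/mol at ωB97M-V/def2-TZVP//B3LYP-D3(BJ)/def2-SVP in the gas phase, in electronic energy, between the minima at the two ends of the path. It also has a reaction energy of 1.2 kcal/mol at B3LYP-D3(BJ)/def2-SVP in the gas phase, in electronic energy, between the minima at the two ends of the path. The calculation adds a reaction energy of -4.0 kcal/mol at ωB97M-V/def2-TZVP//B3LYP-D3(BJ)/def2-SVP in the gas phase, in electronic energy, between the separate, relaxed molecules of the two sides. The blind forecast of -6.0 kcal/mol for the reaction energy in electronic energy between the separate, relaxed molecules of the two sides at ωB97M-V/def2-TZVP//B3LYP-D3(BJ)/def2-SVP in the gas phase turned out 2.0 kcal/mol too low, which counts as a hit.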